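`COc1cccc([C:5]#[N+:8][C-:9](C)[CH:3]=[CH2:4])c1`

The aryl ring with its methoxy group sits on C5, the carbon triple-bonded to N8. N8 bears the formal positive charge and links on to C9, which bears the formal negative charge. C9 also carries a methyl group and a vinyl group, with C3 as the inner vinyl carbon and C4 as the methylene end. Written out, the reaction is `COc1cccc([C:5]#[N+:8][C-:9](C)[CH:3]=[CH2:4])c1>>COc1cccc([C:5]2=[N:8][C:9](C)=[CH:3][CH2:4]2)c1`. The step drawn here, read from left to right, is a 1,5-electrocyclisation of a C-vinyl nitrile ylide.

The product holds a five-membered ring with one nitrogen in it. The bond that has to form is C5-C4, between the carbon carrying the aryl ring and the methylene end of the vinyl group. Meanwhile, C9-C3 rises to a double bond, C3-C4 drops to a single bond and C5-N8 drops from a triple to a double bond. To put figures on these changes, note that bond orders are Wiberg bond orders in the IAO basis and charges are IAO charges, at B3LYP-D3(BJ)/def2-SVP.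

So what do I want to know? How close have the two ring-closing carbons come at the transition state, and how far have the other bonds moved by then? What charge do those two carbons carry as they approach? How high is the climb, and where does the step end?

Start with the distance. The optimised saddle point has C5-C4 at 2.45 Å at the transition state, and the finished ring has C5-C4 at 1.51 Å at the product end of the path. Its bond order gives C5-C4 with a bond order of 0.31 at the transition state. C5-C4 has covered 24% of the way to its product bond order.

Now the chain that links the two ends. The same structure shows C9-C3 with a bond order of 1.31, C3-C4 with a bond order of 1.59 and C9-N8 with a bond order of 1.38. This is an early transition state. The path runs in one stage.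

On the charges, the calculation has C5 with a charge of -0.07 e at the reactant end of the path and C5 with a charge of 0.02 e at the transition state. The methylene end shows C4 with a charge of -0.30 e at the reactant end of the path and C4 with a charge of -0.32 e at the transition state.

That leaves the energies, and the level is ωB97M-V/def2-TZVP//B3LYP-D3(BJ)/def2-SVP in the gas phase, the energies are given in free energy (harmonic, 1 M) and a barrier is counted from the reactant at its lowest located minimum, unless something else is named. Getting to the saddle point takes a barrier of 10.1 kcal/mol in free energy (harmonic, 1 M) above the reactant at its lowest located minimum at ωB97M-V/def2-TZVP//B3LYP-D3(BJ)/def2-SVP in the gas phase. Closing the ring ends with a reaction energy that comes to -49.3 kcal/mol in free energy (harmonic, 1 M) between the reactant and the product, each at its lowest located minimum at ωB97M-V/def2-TZVP//B3LYP-D3(BJ)/def2-SVP in the gas phase.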